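Start at the reactant end of the path, where no bond has started to change yet. With labels on the reacting atoms, the step as drawn is `COC(=O)[C:4]1=[CH:7][C@@H:5]2[C@@H](CC#N)C[C@H:3]1[O:1][C:9]2=O>>COC(=O)[C:4]1=[CH:3]C[C@H](CC#N)[CH:5]=[CH:7]1.O=[C:9]=[O:1]`. The left side is one bicyclic molecule. Its carbon ring has six members, and a lactone bridge of two atoms spans that ring. Walking round the carbon ring from the ester end, I pass C4, C7, C5, a ring carbon carrying the cyanomethyl group, a ring methylene carbon, C3, and then I am back at C4. The bridge runs from C3 through O1 to C9 and on to C5, and C9 also carries the carbonyl oxygen. So C3 and C5 are the two bridgeheads, and each of them has one hydrogen. The one double bond of the carbon ring lies between C4 and C7. The right side is two molecules: a six-membered carbon ring with two double bonds, and carbon dioxide.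

As drawn, from left to right, this step is a retro-Diels-Alder loss of carbon dioxide from the bicyclic adduct of a 2-pyrone and an alkene.

Now the account of the bonds. Two bonds break, and they are the two that tie the bridge to the ring: C5-C9 at one bridgehead, C3-O1 at the other. The three atoms set free are O1, C9 and the carbonyl oxygen, and they make up the carbon dioxide. O1-C9, a single bond in the lactone, gains double-bond character. Each bridgehead is left one bond short, so the ring has to rearrange its double bond. C5-C7 rises to a double bond. C4-C3 rises to a double bond. C7-C4 drops to a single bond. The product ring therefore has a diene running C3, C4, C7, C5 along its chain.

Now what sits at these atoms. C4 carries the methyl ester group on both sides of the arrow, so the ester stands next to C3 and C7 in the reactant and on an inner carbon of the diene in the product. C7 carries a hydrogen. C3 has the ring methylene carbon beside it. C5 has the carbon with the cyanomethyl group beside it, and that carbon keeps the same neighbours from left to right.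

At B3LYP-D3(BJ)/def2-SVP in the gas phase: electronic energies, counted from the minimum at the reactant end of the path; a bond's progress is the share made of its change in Wiberg bond order between the path's two ends. The step has a barrier of 31.0 kcal/mol and a reaction energy of -8.7 kcal/mol. The saddle point in numbers: C5-C9 1.82 Å (bond order 0.56) and C3-O1 2.16 Å (bond order 0.27). The 246 steps of its class, computed alike, have a median of 54% for how far the two breaking bonds have come at the saddle point, and eight of ten lie between 53% and 55%; here it is 55% on the mean: this step lies at the upper edge of that span, within a point of its end. These steps split at their median reaction energy, -9.5 kcal/mol: the more downhill half has its saddle points at a median of 54%, the other half at 54%: within a point of each other: in this class the two halves do not part; this step is of the less downhill half. Its class beside two others computed alike, in the order of their median reaction energies; each gives that median and the median of how far the bonds have come at the saddle points: a 1,3-dipolar cycloaddition of a nitrile imine to a carbonyl group, 66 steps: -43.4 kcal/mol, 26%; this step's class, 246 steps: -9.5 kcal/mol, 54%; a [2,3]-sigmatropic rearrangement of a propargylic sulfenate to an allenyl sulfoxide, 78 steps: +4.1 kcal/mol, 50%. In 0 of every 100 steps of this step's class the bond that stands in C5-C9's place is further along at the saddle point than the one in C3-O1's, in 100 the other way round; in 0 the two are level or no call can be made; in this step C3-O1 is the further along. In this step's class the bonds have come within one point of the class's median in eight of ten or more of the steps: so much to allow for on a next step of the class. At the more reliable ωB97M-V/def2-TZVP the median reaction energy for the [2,3]-sigmatropic rearrangement of a propargylic sulfenate to an allenyl sulfoxide would be about -4 kcal/mol in place of +4.1 kcal/mol, so over half of the steps counted for it are downhill, not uphill.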